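Groups on the reacting atoms first, straight from the drawing: `C[C@:8]1(c2ccccc2)[CH:5]=[CH:6][CH2:2][S:4]1(=O)=O>>C/[C:8](c1ccccc1)=[CH:5]\[CH:6]=[CH2:2].O=[S:4]=O`. The step drawn here, read from left to right, is a cheletropic loss of sulfur dioxide from a 3-sulfolene to a diene. C8 bears a methyl group and a phenyl group and is a stereocentre. S4 carries two oxygens and sits in a five-membered ring, bonded to C8 on one side and to C2 on the other. C2 is a methylene carbon. C5 and C6, between C8 and C2, each carry one hydrogen and share the double bond of the ring. Two bonds break, C8-S4 and C2-S4, and S4 leaves with its two oxygens as sulfur dioxide. C8-C5 rises to a double bond, C6-C2 rises to a double bond, and C5-C6 drops to a single bond, which gives the diene. C8 is no stereocentre in the diene. Across C8-C5 the methyl group stands on the same side as C6, the phenyl group on the other. No structure was relaxed in a solvent model: each such model acts on the gas-phase geometries as they are; the level is B3LYP-D3(BJ)/def2-SVP throughout, and the kind of energy is electronic; the zero of every barrier is the reactant at its lowest located minimum. In the gas phase this step's barrier is 17.6 kcal/mol; in a conductor-like polarizable continuum model of toluene it is 18.3 kcal/mol, and the shift is +0.7 kcal/mol. With 494 steps of this class counted, this change of medium moves the barrier by +0.7 kcal/mol in the median; +0.1 kcal/mol to +1.2 kcal/mol covers eight of ten steps; this step is one of the counted; it lies within that span. If a further step of this class is in question, its barrier in the gas phase plus 0.7 kcal/mol stands for the one in the conductor-like model of toluene, in most cases within 0.6 kcal/mol, the farthest that the span runs from its median; the margin tells how well the one medium's barrier can stand in for the other's, nothing on the continuum model's accuracy; the margin of this class is larger than half of its median shift (0.6 kcal/mol against 0.7 kcal/mol): in eight of ten counted steps the barrier shifts the same way, by +0.1 kcal/mol at one end and +1.2 kcal/mol at the other. Put to this step, the rule gives 17.6 kcal/mol plus 0.7 kcal/mol, or 18.3 kcal/mol: to the tenth the barrier computed in the conductor-like model of toluene; with nothing added the gap would be 0.7 kcal/mol.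

How often such an estimate holds was counted on some computed cases of the class; for further cases it may hold less often.

This step's gas-phase barrier is better taken from ωB97M-V/def2-TZVP, which on the same geometries gives 32.1 kcal/mol.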